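Bonds to make and break, by atom label, in this step: `C/[N:2]=[N+:1](\C)[N-:8]C(=O)C(F)(F)F.COC(=O)O[CH:5]=[CH2:4]>>COC(=O)O[C@@H:5]1[N:8](C(=O)C(F)(F)F)[N:1](C)[N:2](C)[CH2:4]1`. As drawn, from left to right, this step is a 1,3-dipolar cycloaddition of an azimine to an alkene.

N2-C4 and N8-C5 are the new bonds on the product side, and each joins an end of the azimine to a carbon of the alkene. No atom pair comes apart here. N2-N1 drops to a single bond, and C4-C5 drops to a single bond.

On the left, the azimine is an open chain of three nitrogens, in the order N2, N1, N8. N2 carries a methyl group and is drawn double-bonded to N1. N1, the middle atom, carries a second methyl group and the formal positive charge. N8 carries the formal negative charge and a trifluoroacetyl group, attached through its carbonyl carbon.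

The alkene is methyl vinyl carbonate. C4 is its methylene end, with two hydrogens. C5 carries one hydrogen and the oxygen of the methoxycarbonyloxy group.

On the right stands one molecule built on a five-membered ring, running C5, N8, N1, N2, C4 and back to C5. Its three nitrogens sit in a row, and the drawing puts no formal charge on any of them. C5 is a stereocentre, drawn with one configuration, and its four neighbours are N8, C4, the carbonate oxygen and a hydrogen.

A reaction energy is the difference between the separate, relaxed molecules of the two sides; the comparison is of electronic energies in the gas phase; one set of geometries, optimised at B3LYP-D3(BJ)/def2-SVP, serves both levels. This step's reaction energy reads -37.8 kcal/mol at B3LYP/def2-SVP and -46.9 kcal/mol at B3LYP-D3(BJ)/def2-SVP: a shift of -9.1 kcal/mol. For this class (232 counted steps), the median shift is -9.4 kcal/mol and eight of ten fall between -10.9 kcal/mol and -7.8 kcal/mol; this step, one of those counted, lies inside that span. For a further step in this class, the reaction energy at B3LYP-D3(BJ)/def2-SVP is estimated as the one at B3LYP/def2-SVP less 9.4 kcal/mol, usually to within 1.6 kcal/mol, as far as that span reaches from the median; it is the shift's spread that the margin measures: how near either level comes to the true value is another matter. Applied to this step, the rule turns -37.8 kcal/mol into -47.2 kcal/mol (less 9.4 kcal/mol); the calculation at B3LYP-D3(BJ)/def2-SVP has -46.9 kcal/mol; 0.3 kcal/mol apart, inside the margin.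

How often such an estimate holds was counted on some computed cases of the class; for further cases it may hold less often.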